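Student: Which bonds have to be made and broken in `COC[C:3]1=[CH:5][C@@:9]2(C)[N:8]=[N:11][C@@H:1]1[N:10]=[N:7]2>>COC[c:3]1[cH:1][n:11][n:8][c:9](C)[cH:5]1.[N:10]#[N:7]`?

Tutor: Two bonds have to break, C9-N7 and N10-C1. Every bond on the right side joins atoms that are already bonded on the left. The step drawn here, read from left to right, is a retro-Diels-Alder loss of dinitrogen from the bicyclic adduct of an azine and an alkyne. The left side is one molecule, a bicycle with C9 and C1 as its two bridgeheads. Three bridges of two atoms each connect them: C5 and C3, N8 and N11, N7 and N10, and each bridge has a double bond as drawn. At C9 sits a methyl group, beside its bonds to C5, N8 and N7. At C1 sits a hydrogen, beside its bonds to C3, N11 and N10. C3 carries a methoxymethyl group and C5 a hydrogen. The right side has two molecules. One is dinitrogen, N7 and N10 joined by a triple bond where the left side draws a double bond. The other is a pyridazine, a six-membered ring with two adjacent nitrogens. Each of C9 and C1 has three bonded neighbours there, having lost N7 and N10 respectively.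

Only the level of the energy changes: the geometries are those of B3LYP-D3(BJ)/def2-SVP; electronic energies in the gas phase are used throughout; each reaction energy is taken between the separate, relaxed molecules of the two sides. This step's reaction energy reads -58.2 kcal/mol at B3LYP-D3(BJ)/def2-SVP and -62.6 kcal/mol at B3LYP-D3(BJ)/def2-TZVP: the reaction energy shifts by -4.4 kcal/mol. For this class (44 counted steps), the median shift is -4.2 kcal/mol, with eight of ten between -4.5 kcal/mol and -4.0 kcal/mol; this step is among those counted and lies inside that span. On a further step of the class, take 4.2 kcal/mol off the value at B3LYP-D3(BJ)/def2-SVP, and the result estimates its reaction energy at B3LYP-D3(BJ)/def2-TZVP, with a margin of 0.3 kcal/mol, as far as that span reaches from the median; the margin tells how well the one level can stand in for the other in this class, not how accurate either is. On this step: -58.2 kcal/mol less 4.2 kcal/mol gives -62.4 kcal/mol; the calculation at B3LYP-D3(BJ)/def2-TZVP has -62.6 kcal/mol; 0.2 kcal/mol apart, inside the margin.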